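Here is the problem on the board: `[CH2:5]=[CH2:9].O[CH:6]([OH:4])[CH3:8]>>O[CH:6]=[O:4].[CH3:5][CH2:9][CH3:8]`. For this step between `C=C` and `CC(O)O`, giving `O=CO` and `CCC`, we want the barrier and the reaction energy. On the convention, the level is B3LYP-D3/TZVP in the gas phase and the energies are given in electronic energy, unless something else is named; a barrier is counted from the separate reactants, each as the data set optimised it on its own. The energies are the RGD1 data set's own, at B3LYP-D3/TZVP; the set assigned the saddle point to this reaction with a trained classifier and reports no path followed from it at a DFT level; bond orders and charges are ours, at B3LYP-D3(BJ)/def2-SVP on the data set's geometries.

Let us read the structures. In the reactants, C5 and C9 are the two methylene ends of the alkene. In the other reactant, C6 carries two hydroxyl groups, a hydrogen and the methyl carbon C8; O4 is the oxygen of one hydroxyl group and bears H4. In the products, the former H4 sits on C5 and the methyl carbon C8 sits on C9, so the alkene has taken up a hydrogen at one carbon and a methyl group at the other. We list the changes. C5-H4 forms and C9-C8 forms. H4-O4 breaks and C8-C6 breaks. C6-O4 rises to a double bond, and C9-C5 drops to a single bond. Going round, we count C5, H4, O4, C6, C8 and C9: the reacting atoms form a ring of six atoms.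

What does that ring look like at the saddle point? The calculation gives lengths of 1.29 Å for C5-H4 and 2.40 Å for C9-C8 and 1.28 Å for H4-O4 and 2.19 Å for C8-C6 at the transition state.

How far has each of the four bonds changed there? One word on terms: by bond order is meant the Wiberg bond order in the IAO basis, by charge the IAO charge, at B3LYP-D3(BJ)/def2-SVP on the data set's geometries. For the two bonds that form, the calculation gives that C5-H4 has made 49% of its change in bond order at the transition state, and that C9-C8 has made 39% of its change in bond order. For the two bonds that break, it gives that H4-O4 has made 57% of its change in bond order, and that C8-C6 has made 54% of its change in bond order. On that pair, at the transition state, H4-O4 and C8-C6 are about equally far along.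

What about the two bonds that only change their order? The calculation finds C6-O4 with a bond order of 1.38 at the transition state and C9-C5 with a bond order of 1.41.

Do the changes around the ring go evenly, and where does the saddle point stand between the two sides? Averaged over the ring, the four forming and breaking bonds have made 50% of their change in bond order on average. The calculation also gives a synchronicity of 0.92 at the transition state, and this is a central transition state.

The methyl carbon is held between two carbons at the saddle point, so we ask what charge it and its neighbours carry. The calculation puts C8 with a charge of -0.55 e at the transition state, beside C6 with a charge of 0.34 e and C9 with a charge of -0.15 e.

Now the energies. How high is the climb for a ring in which a methyl group and a hydrogen change partners? The calculation gives a barrier in electronic energy at B3LYP-D3/TZVP in the gas phase (above the separate reactants, each as the data set optimised it on its own) that comes to 73.8 kcal/mol. How do the two sides compare? It gives a reaction energy of -24.9 kcal/mol in electronic energy at B3LYP-D3/TZVP in the gas phase (between the molecules of the two sides, each as the data set optimised it on its own). And for the way back, what we get is a 98.6 kcal/mol reverse barrier in electronic energy at B3LYP-D3/TZVP in the gas phase (above the separate products, each as the data set optimised it on its own).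

The answer: a barrier of 73.8 kcal/mol in electronic energy at B3LYP-D3/TZVP in the gas phase (above the separate reactants, each as the data set optimised it on its own); a reaction energy of -24.9 kcal/mol in electronic energy at B3LYP-D3/TZVP in the gas phase (between the molecules of the two sides, each as the data set optimised it on its own). A second calculation, at the more reliable ωB97M-V/def2-TZVP//B3LYP-D3(BJ)/def2-SVP and with each molecule at its lowest located minimum, gives this step a forward barrier of 84.5 kcal/mol.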